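`C1COC([S@@+:7]([CH2-:3])[CH2:1][CH3:2])O1`

A: Start at the sulfur. S7 bears a formal positive charge and three groups: C3, a methylene carbon with the formal negative charge; C1, the methylene end of an ethyl group; and a ring carbon. That ring has five atoms, two of them oxygen. Both oxygens are bonded to the ring carbon on sulfur.

B: And the hydrogen that moves?

A: H2 sits on C2, the methyl carbon of the ethyl group, next to C1. Here is the step as drawn: `C1COC([S@@+:7]([CH2-:3])[CH2:1][CH3:2])O1>>C1COC([S:7][CH3:3])O1.[CH2:1]=[CH2:2]`

B: Which bonds change between the two sides?

A: H2-C3 forms, H2-C2 breaks and C1-S7 breaks. C2-C1 rises to a double bond. The sulfur keeps the ring carbon and C3, which now carries the former H2 as a methyl group.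

A: As drawn, from left to right, this step is an alpha',beta elimination of a free sulfonium ylide over five centres, the ylide carbon taking the beta hydrogen, giving an alkene and a sulfide.

B: Where were the structures found?

A: The saddle point and the minima on both sides were optimised at B3LYP-D3(BJ)/def2-SVP. The levels M06-2X/6-31G(d) and ωB97M-V/def2-TZVP are single points on those geometries.

B: How high is the barrier, then, and how far does the number differ from one level to the next?

A: Unless something else is named, an energy here is an electronic energy at B3LYP-D3(BJ)/def2-SVP in the gas phase, and a barrier is counted from the reactant at its lowest located minimum. The calculation gives a barrier of 12.9 kcal/mol in electronic energy above the reactant at its lowest located minimum at B3LYP-D3(BJ)/def2-SVP in the gas phase.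

B: And the first single point?

A: There the step has a barrier of 16.9 kcal/mol in electronic energy above the reactant at its lowest located minimum at M06-2X/6-31G(d)//B3LYP-D3(BJ)/def2-SVP in the gas phase.

B: The second?

A: That one comes out at a barrier of 20.8 kcal/mol in electronic energy above the reactant at its lowest located minimum at ωB97M-V/def2-TZVP//B3LYP-D3(BJ)/def2-SVP in the gas phase.

B: Now the two ends of the step. What is the reaction energy at each of these levels?

A: The optimisation level yields a -27.6 kcal/mol reaction energy in electronic energy between the separate, relaxed molecules of the two sides at B3LYP-D3(BJ)/def2-SVP in the gas phase. The first single point yields a -30.4 kcal/mol reaction energy in electronic energy between the separate, relaxed molecules of the two sides at M06-2X/6-31G(d)//B3LYP-D3(BJ)/def2-SVP in the gas phase. The second yields a -26.1 kcal/mol reaction energy in electronic energy between the separate, relaxed molecules of the two sides at ωB97M-V/def2-TZVP//B3LYP-D3(BJ)/def2-SVP in the gas phase.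

B: Back to the saddle point. What is the shift for each single point, taken against the level of the geometries, in the same order?

A: Set against B3LYP-D3(BJ)/def2-SVP, M06-2X/6-31G(d)//B3LYP-D3(BJ)/def2-SVP raises the barrier, counted from the reactant at its lowest located minimum, by 4.0 kcal/mol, both in electronic energy in the gas phase.

B: And for the second?

A: Set against B3LYP-D3(BJ)/def2-SVP, ωB97M-V/def2-TZVP//B3LYP-D3(BJ)/def2-SVP raises the barrier, counted from the reactant at its lowest located minimum, by 7.9 kcal/mol, both in electronic energy in the gas phase.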